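`[Pd+:6]([c:4]1nc2c(cccc2)cc1[C@@H](OCc1cc(C(F)(F)F)ccc1)c1cccs1)(<-[P:5](C(C)C)(C(C)C)C(C)C)<-[OH:1][B-:3](O)(O)[c:2]1sccc1>>[Pd:6](<-[OH:1][B:3](O)O)(<-[P:5](C(C)C)(C(C)C)C(C)C)([c:4]1nc2c(cccc2)cc1[C@H](c1sccc1)OCc1cccc(C(F)(F)F)c1)[c:2]1cccs1` Pd6-C2 forms and C2-B3 breaks. What happens here is a transmetalation from boron to palladium. At the start, Pd6 holds a quinoline ring through C4 and the borate through O1, a hydroxy oxygen that links Pd6 to B3. Pd6 carries triisopropylphosphine through P5. The quinoline ring bears, on the carbon beside C4, a side chain with a thiophene ring and a benzyl ether whose ring carries a trifluoromethyl group. B3 holds O1, further hydroxy groups and a second thiophene ring through C2, and this ring is the group that moves. After the step it sits on Pd6, while B3 keeps its hydroxy groups. The source of energies and structures is the neural network potential OrbMol v2. The drawing leaves several questions open. How far does C2 stand from Pd6 when the step begins? How far has C2-B3 stretched at the transition state? Which atoms face each other across Pd6? What happens to the geometry at B3 as it loses C2, and what does the Pd6-P5 bond do meanwhile? The potential aims to copy ωB97M-V/def2-TZVPD. C2 already touches Pd6 at the start, though the drawing shows no bond between the two. Pd6-C2 moves from 2.43 Å through 2.14 Å at the transition state to 2.03 Å. Before the step C2-B3 is 1.66 Å, at the transition state 1.96 Å. The angle Pd6-C2-B3 is 83° before the step and 77° in the transition state. At the saddle point C2 stands opposite P5, and O1 opposite C4. The angle P5-Pd6-C2 moves from 169° in the transition structure to 177° after the step. B3-O1 stands at 1.48 Å at the saddle, against 1.53 Å before the step and 1.39 Å after the step. The sum of the three oxygen-boron-oxygen angles at B3 moves from 331° through 342° in the transition state to 360°. Pd6-P5 moves from 2.29 Å through 2.34 Å in the transition structure to 2.41 Å. Numbers mean gas-phase electronic energy, counted from the starting form. The step has a barrier of 7.5 kcal/mol. A single initial conformer underlies the barrier. The step ends 7.5 kcal/mol below its start, and the profile gives 15.0 kcal/mol for the reverse step. The other steps of the cycle were not calculated.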